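The step as drawn is `CC[C:6]#[N+:7][N-:3]/[C:5](C)=[N:8]/C1CC1>>CC[c:6]1[n:7][n:3][c:5](C)[n:8]1C1CC1`. An ethyl group sits on C6, and C6 carries a triple bond to N7, which bears a formal plus charge. The neighbour of N7 is N3, with a formal minus charge, and N3 is joined to C5. A methyl group sits on C5, which carries a double bond to N8, and N8 bears a cyclopropyl group. The new bond is C6-N8, the only one drawn as forming. The drawn product has a five-membered ring. As drawn, from left to right, this step is a ring closure of an N-imidoyl nitrile imine to a 4H-1,2,4-triazole.

How high is the barrier to this closure? And which number deserves that name, given the different kinds of energy and the different places to start the count?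

The setting, unless another is named: electronic energy, ωB97M-V/def2-TZVP//B3LYP-D3(BJ)/def2-SVP, the gas phase, with a barrier measured from the reactant at its lowest located minimum. The calculation gives a barrier of 3.6 kcal/mol above the reactant at its lowest located minimum, in electronic energy at ωB97M-V/def2-TZVP//B3LYP-D3(BJ)/def2-SVP in the gas phase. The first correction on the bare energy brings a barrier of 3.1 kcal/mol above the reactant at its lowest located minimum, in electronic energy with zero-point energy at ωB97M-V/def2-TZVP//B3LYP-D3(BJ)/def2-SVP in the gas phase. At B3LYP-D3(BJ)/def2-SVP in the gas phase, electronic energy with zero-point energy in place of electronic energy moves the barrier, counted from the reactant at its lowest located minimum, by 0.5 kcal/mol: the two values count as about the same. Next along the line comes a barrier of 2.5 kcal/mol above the reactant at its lowest located minimum, in enthalpy at ωB97M-V/def2-TZVP//B3LYP-D3(BJ)/def2-SVP in the gas phase. Then the count arrives at a barrier of 4.3 kcal/mol above the reactant at its lowest located minimum, in free energy (harmonic, 1 atm) at ωB97M-V/def2-TZVP//B3LYP-D3(BJ)/def2-SVP in the gas phase. At B3LYP-D3(BJ)/def2-SVP in the gas phase, free energy (harmonic, 1 atm) in place of electronic energy moves the barrier, counted from the reactant at its lowest located minimum, by 0.7 kcal/mol: the two values count as about the same.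

The treatment of low modes after Grimme gives each vibration an entropy between that of a harmonic oscillator and that of a free rotor, the softer the vibration the closer to the rotor, and it leaves zero-point energy and enthalpy harmonic. With that treatment the saddle point stands at a barrier of 3.8 kcal/mol above the reactant at its lowest located minimum, in free energy (low modes after Grimme, 1 atm) at ωB97M-V/def2-TZVP//B3LYP-D3(BJ)/def2-SVP in the gas phase. The other standard state gives a barrier of 4.3 kcal/mol above the reactant at its lowest located minimum, in free energy (harmonic, 1 M) at ωB97M-V/def2-TZVP//B3LYP-D3(BJ)/def2-SVP in the gas phase for the plain treatment. For the low-mode treatment it gives a barrier of 3.8 kcal/mol above the reactant at its lowest located minimum, in free energy (low modes after Grimme, 1 M) at ωB97M-V/def2-TZVP//B3LYP-D3(BJ)/def2-SVP in the gas phase.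

From where is the climb counted? All the values so far share one zero. The path itself has a starting point of its own, and from there the calculation reports a barrier of 3.4 kcal/mol above the minimum at the reactant end of the path, in electronic energy at ωB97M-V/def2-TZVP//B3LYP-D3(BJ)/def2-SVP in the gas phase.

Where does the step lead? The ring closure has a -62.5 kcal/mol reaction energy between the minima at the two ends of the path, in electronic energy at ωB97M-V/def2-TZVP//B3LYP-D3(BJ)/def2-SVP in the gas phase. The same closure also has a -54.5 kcal/mol reaction energy between the minima at the two ends of the path, in electronic energy at B3LYP-D3(BJ)/def2-SVP in the gas phase.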